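Question: in the step `COC(=O)[C:1](=[CH2:5])/[CH:9]=[CH:7]/COC/[CH:3]=[CH:4]/Cl>>COC(=O)[C:1]1=[CH:9][C@H:7]2COC[C@H:3]2[C@H:4](Cl)[CH2:5]1`, how far have the forming bonds come at the saddle point, and where does that place this step among its class?

Two bonds have to be made, C5-C4 and C7-C3. The step drawn here, read from left to right, is an intramolecular Diels-Alder reaction. The reactant is a single open chain that carries both reacting units. The diene is the four-carbon run C5, C1, C9, C7, drawn with its double bonds at C5-C1 and C9-C7 and a single bond at C1-C9. The dienophile is the double bond C4-C3 at the other end of the chain. The two units are linked by a tether of three atoms, a methylene, an oxygen and a methylene, which runs from C7 to C3.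

Nothing breaks outright in this step. C5-C1, C9-C7 and C4-C3 each drops to a single bond, and C1-C9 rises to a double bond. The new bond C5-C4 joins the two outer ends of the reacting units, and the new bond C7-C3 joins the two carbons that hold the tether.

The groups at the reacting atoms, as drawn, are these. C5 is a methylene end and bears hydrogens alone. C1 bears the methyl ester group and no hydrogen. C9 bears one hydrogen and stands next to the ester-bearing carbon. C7 bears one hydrogen and one end of the tether. C3 likewise bears one hydrogen and the other end of the tether. C4 bears one hydrogen and the chlorine atom, so the new bond C5-C4 ends on the chlorine-bearing carbon.

The product is bicyclic: a six-membered carbocycle fused to a five-membered ring that holds the oxygen. The carbocycle runs through C1, C9, C7, C3, C4 and C5, and keeps one double bond, C1-C9, with the ester group on C1. The tether and C7-C3 make up the five-membered ring. C7, C3 and C4 are stereocentres in the product, and the chlorine stays on C4.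

Counted from the minimum at the reactant end of the path, the energies are electronic, at B3LYP-D3(BJ)/def2-SVP in the gas phase; how far a bond has come is measured by the share made of its change in Wiberg bond order from end to end of the path. The barrier comes to 19.3 kcal/mol, the reaction energy to -43.2 kcal/mol. The saddle point in numbers: C5-C4 2.21 Å (bond order 0.37) and C7-C3 2.32 Å (bond order 0.29). On the mean the two forming bonds have come 33% of their way at the saddle point; the 166 steps of its class computed alike show a median of 35%, eight of ten between 33% and 38%: this step lies at the lower edge of that span, within a point of its end. Of these steps the half with a reaction energy of -36.3 kcal/mol or under has its saddle points at a median of 34%, the other half at 37%: in this class the bonds have come less far at the saddle points of the more downhill steps; this step is of the more downhill half. Beside two other classes computed alike, from the most downhill on, each with its median reaction energy and the median of how far the bonds have come at its saddle points: this step's own class, 166 steps: -36.3 kcal/mol, 35%; 97 steps of the kind a transfer of two hydrogens from an amine borane to a carbonyl group: -15.3 kcal/mol, 38%; 409 steps of the kind a retro-hetero-Diels-Alder loss of carbon dioxide from a 3,6-dihydro-2-pyranone to a diene: -0.4 kcal/mol, 53%. A next step of this step's class has 3 points to allow for around the class's median: eight of ten or more of its steps keep within that; less far the more downhill that next step is.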